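`FC(F)(F)c1ccc(-[n:5]2[n:4][n:7][c:1](C(F)(F)F)[n:6]2)cc1`

How does this tetrazole come apart, and how high is the barrier on the way?

Start with the bonds that have to break: C1-N7 and N5-N4, in the reaction `FC(F)(F)c1ccc(-[n:5]2[n:4][n:7][c:1](C(F)(F)F)[n:6]2)cc1>>FC(F)(F)c1ccc([N-:5][N+:6]#[C:1]C(F)(F)F)cc1.[N:4]#[N:7]`. As drawn, from left to right, this step is a loss of dinitrogen from a 2,5-disubstituted tetrazole to a nitrile imine.

Let us read the left side slowly. The ring has five atoms: N5, N4, N7, C1 and N6, joined in that order, and N6 closes the ring to N5. Four of the five are nitrogen, and C1 is the one carbon. N5 carries a benzene ring, which has a trifluoromethyl group at its para position. C1 carries a second trifluoromethyl group.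

Now the right side. With C1-N7 and N5-N4 cut, the pair N4 and N7 stands apart as `N#N`, joined by a triple bond. These two atoms are neighbours on both sides of the arrow. What remains is `FC(F)(F)[C:1]#[N+:6][N-:5]c1ccc(C(F)(F)F)cc1`, an open chain: the benzene ring on N5, then N6, then C1 with its trifluoromethyl group. N5 bears a formal negative charge and N6 a formal positive charge, and C1-N6 is drawn as a triple bond. N6 stays bonded to both N5 and C1, so it is the atom that holds this chain together. The drawing leaves the benzene ring and both trifluoromethyl groups as they were.

Before we walk along the path, a word on the numbers. The charges are IAO charges and the bond orders are of Wiberg's kind, in the IAO basis. What follows is electronic energy at B3LYP-D3(BJ)/def2-SVP in the gas phase wherever nothing else is named, with each barrier counted from the minimum at the reactant end of the path.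

Keep your eye on C1-N7 and N5-N4 from here on. 2% into the stretch of the path in which the bonds change, the electronic energy at B3LYP-D3(BJ)/def2-SVP in the gas phase stands at 12.2 kcal/mol above the minimum at the reactant end of the path; C1-N7 is 1.36 Å long (bond order 1.29), N5-N4 is 1.47 Å long (1.12).

Do these two bonds change together, or one after the other? Along the path C1-N7 lags behind N5-N4. N5-N4 is half changed at 26% of the stretch of the path in which the bonds change, and C1-N7 is half changed at 64% of that stretch. The path runs in two stages through a single transition state, with no minimum between them.

Where does the transition state lie? The transition state comes at 68% of the stretch of the path in which the bonds change.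

How high does it stand? The calculation finds a barrier in electronic energy above the minimum at the reactant end of the path at B3LYP-D3(BJ)/def2-SVP in the gas phase that comes to 39.1 kcal/mol. Right beside it stands a barrier in electronic energy above the minimum at the reactant end of the path at ωB97M-V/def2-TZVP//B3LYP-D3(BJ)/def2-SVP in the gas phase that comes to 47.4 kcal/mol.

How far have the two breaking bonds changed by the transition state? The two breaking bonds have made 71% of their change in bond order at the transition state, on average: by that measure (under 40% early, over 60% late) it is late; where it lies on the way, in per cent of the stretch, is another measure.

Now return to C1-N7 and N5-N4 on the other side of the transition state. 75% into the stretch of the path in which the bonds change, the electronic energy at B3LYP-D3(BJ)/def2-SVP in the gas phase stands at 38.0 kcal/mol above the minimum at the reactant end of the path; C1-N7 is 1.90 Å long (bond order 0.36), N5-N4 is 2.38 Å long (0.17). At 75% of that stretch the path is not yet at its end: the energy there lies 19.6 kcal/mol above the minimum at the product end of the path. The calculation gives a reaction energy of 18.4 kcal/mol in electronic energy between the minima at the two ends of the path at B3LYP-D3(BJ)/def2-SVP in the gas phase.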